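In `[H]/[N:2]=[C:4](\N=N\[H])[CH:9](C)[C:8]([NH2:3])=O`, C4 carries the imine nitrogen N2 with its one hydrogen and a diazene chain that ends in hydrogen, and the neighbouring carbon C9 carries a methyl group, one hydrogen and a primary amide, with C8 as the carbonyl carbon and N3 as the amide nitrogen. With labels, the reaction is `[H]/N=N/[C:4](=[N:2]\[H])[CH:9](C)[C:8](=O)[NH2:3]>>[H]/N=N/[C:4]([NH2:2])=[CH:9]/C.O=[C:8]=[NH:3]`. What changes in this step is this: a hydrogen-nitrogen bond forms, a carbon-carbon bond breaks, a hydrogen-nitrogen bond breaks, a carbon-carbon single bond becomes a double bond, a carbon-nitrogen single bond becomes a double bond and a carbon-nitrogen double bond becomes a single bond; the class of this step holds steps that start from one molecule, taken from a public data set and computed anew, that share one pattern of such changes with it. The sorting looks at the changing bonds and at which of them share an atom, at nothing beyond in the molecule; the members hold up to 10 non-hydrogen atoms. Now the atoms, as a synthetic chemist would walk through them on the drawing. H3 is one of the two hydrogens on N3, and it moves across to the imine nitrogen: N3-H3 breaks and N2-H3 forms. C9-C8, the bond holding the amide carbon on the chain, breaks. C8-N3 rises to a double bond, and C8 departs with its oxygen and with N3, which keeps one hydrogen, as isocyanic acid, `[NH:3]=[C:8]=O`. On the other side of the molecule, C9-C4 rises to a double bond and C4-N2 drops to a single bond. At the saddle point the reacting atoms H3, N2, C4, C9, C8 and N3 form a ring of six atoms. The other product, `[H]/N=N/[C:4]([NH2:2])=[CH:9]/C`, is an enamine: C4 now bears an amino group, and C9 is left with its methyl group and one hydrogen on the new double bond. Electronic energies in the gas phase, barriers from the minimum at the reactant end of the path; both levels on geometries from B3LYP-D3(BJ)/def2-SVP. This step's barrier reads 37.9 kcal/mol at M06-2X/def2-TZVP and 39.4 kcal/mol at ωB97M-V/def2-TZVP, a move by +1.5 kcal/mol. Eight of ten of the 46 steps of its class computed alike show a move between +1.1 kcal/mol and +2.3 kcal/mol, with a median of +1.7 kcal/mol: this step lies inside that span. For a next step of this class computed alike, add the class's median to its barrier at M06-2X/def2-TZVP and allow 0.6 kcal/mol either way for the barrier at ωB97M-V/def2-TZVP: of the steps counted, eight of ten or more bear that out. Taken as it is, this step's barrier at M06-2X/def2-TZVP misses the one at ωB97M-V/def2-TZVP by 1.5 kcal/mol; once the median is added the distance is 0.2 kcal/mol (the sum: 39.6 kcal/mol): within the allowance. This step belongs to the 46 steps counted.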